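Read from the drawing, `[H]/N=[C:5](\[O:2][CH:8]=C)[NH2:1]>>N=[C:5]=[O:2].C=[CH:8][NH2:1]` starts from an isourea: C5 bears the amino nitrogen N1, an imino nitrogen and O2, and O2 carries a vinyl group through C8. The steps of one class all share one pattern of changing bonds between the same elements; in this step a carbon-nitrogen bond forms, a carbon-nitrogen bond breaks, a carbon-oxygen bond breaks and a carbon-oxygen single bond becomes a double bond; the members are steps that start from one molecule, taken from two public data sets and computed anew. Membership goes by the changing bonds and by which of them share an atom, not by what else the molecule bears; the largest member has 10 non-hydrogen atoms.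

N1 holds two hydrogens and the imino nitrogen holds one. C8 is the inner vinyl carbon, with one hydrogen and a double bond to a terminal methylene. N1 and C8 are unbonded in the reactant and stand three bonds apart, through C5 and O2. The amino group passes from C5 to C8: C5-N1 breaks and N1-C8 forms. C8-O2 breaks, which takes the vinyl group off the oxygen, and C5-O2 rises to a double bond. At the saddle point the reacting atoms N1, C5, O2 and C8 form a ring of four atoms. One molecule gives two: in isocyanic acid C5 bears a double bond to O2 beside its double bond to the imino nitrogen, and in vinylamine C8 bears N1 in place of O2.

Both barriers are electronic energies in the gas phase, counted from the minimum at the reactant end of the path, on geometries from B3LYP-D3(BJ)/def2-SVP. Between B3LYP/def2-SVP and B3LYP-D3(BJ)/def2-SVP this step's barrier moves by -0.4 kcal/mol: from 57.7 kcal/mol to 57.3 kcal/mol. The class's own record, 128 steps computed alike: a median move of -0.9 kcal/mol, eight of ten from -2.0 kcal/mol to -0.4 kcal/mol: this step lies at the upper edge of that span. The class moves by -0.9 kcal/mol in the median, by less than its allowance; on a single step the median may help or not; for a next step computed alike expect the barrier at B3LYP-D3(BJ)/def2-SVP within 1.1 kcal/mol of its barrier at B3LYP/def2-SVP plus the class's median: of the steps counted, eight of ten or more bear that out. If nothing is added, this step's barrier at B3LYP/def2-SVP is 0.4 kcal/mol off the one at B3LYP-D3(BJ)/def2-SVP; adding the median gives 56.8 kcal/mol and leaves 0.5 kcal/mol: within the allowance; here the barrier at B3LYP/def2-SVP taken as it is lies nearer than the sum. The 128 steps counted include this step.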